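Let us put the two partners on the board as they stand at the reactant end, with every bond still as drawn. One is `FC(F)(F)[C:4]#[N+:3][O-:8]`: a trifluoromethyl group on C4, a triple bond from C4 to N3, and O8 on N3, with a formal positive charge on nitrogen and a formal negative charge on oxygen. The other is `O=C1C=C(F)C(=O)[CH:1]=[CH:5]1`, a six-membered ring with two carbonyl groups. One of its ring double bonds bears a fluorine; the other one, C1-C5, bears only hydrogens, and that is the one that reacts.

Now we draw the product beside them, `O=C1C=C(F)C(=O)[C@H:1]2[C:4](C(F)(F)F)=[N:3][O:8][C@@H:5]12`, and read off what has to happen. The bond C4-C1 forms. The bond O8-C5 forms. C4-N3 drops to a double bond, and C1-C5 drops to a single bond. C1 and C5 each end up with four different neighbours, so both become stereocentres. At the transition state the reacting atoms C1, C4, N3, O8 and C5 form a ring of five atoms.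

What do we want to know? How many stages does the path have? Where on it does the transition state lie? How long are the two new bonds there, and how high is the barrier?

We need our conventions on the board: the bond orders are of Wiberg's kind, in the IAO basis and the charges are IAO charges. And for what follows, energies are given in electronic energy at B3LYP-D3(BJ)/def2-SVP in the gas phase, unless something else is named, and a barrier is counted from the complex of the two partners.

On the number of stages, the path has a single stage. So there is one top to look for, and the transition state comes at 35% of the stretch of the path in which the bonds change. We look at the two gaps that have to close, from C4 to C1 and from O8 to C5. In the optimised path, at 35% of the stretch of the path in which the bonds change the electronic energy at B3LYP-D3(BJ)/def2-SVP in the gas phase is 12.1 kcal/mol above the complex of the two partners, with C4-C1 at 2.17 Å (bond order 0.30), O8-C5 at 2.35 Å (0.21). As for its position, judged by how far the bond changes have come, the transition state is early.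

For each of the two new bonds we can also ask where on the path its midpoint lies. The computed bond orders say that C4-C1 is half changed at 47% of the stretch of the path in which the bonds change. For the other bond, O8-C5 is half changed at 58% of that stretch.

Next we go on toward the product end and look again at the same two distances, and at where the energy now stands relative to our zero. There, at 75% of the stretch of the path in which the bonds change the electronic energy at B3LYP-D3(BJ)/def2-SVP in the gas phase is 8.1 kcal/mol below the complex of the two partners, with C4-C1 at 1.67 Å (bond order 0.84), O8-C5 at 1.96 Å (0.61).

That leaves the height of the top as a figure to write under the arrow. The path itself has a barrier of 12.1 kcal/mol in electronic energy above the complex of the two partners at B3LYP-D3(BJ)/def2-SVP in the gas phase. On the same geometries, the second method gives a barrier of 14.9 kcal/mol in electronic energy above the complex of the two partners at ωB97M-V/def2-TZVP//B3LYP-D3(BJ)/def2-SVP in the gas phase.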